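`C[CH2:3][OH:1].C1COC(C[CH:7]=[O:4])O1>>C[CH:3]=[O:1].C1COC(C[CH2:7][OH:4])O1`

`C[CH2:3][OH:1].FC[CH:7]=[O:4]>>C[CH:3]=[O:1].FC[CH2:7][OH:4]`

The two reactions shown share their class: either one, taken from left to right as drawn, is an uncatalysed transfer of two hydrogens from an alcohol to a carbonyl group.

Both the 1,3-dioxolan-2-yl member and the fluoro member have ethanol on the left-hand side and acetaldehyde on the right-hand side. Beside the ethanol stands an aldehyde: `[O:4]=[CH:7]CC1OCCO1` in the 1,3-dioxolan-2-yl member, `[O:4]=[CH:7]CF` in the fluoro member. Beside the acetaldehyde stands the matching alcohol: `[OH:4][CH2:7]CC1OCCO1` in the 1,3-dioxolan-2-yl member, `[OH:4][CH2:7]CF` in the fluoro member. The right-hand side has two bonds that the left-hand side lacks, H3-C7 and H1-O4. Two bonds of the left-hand side are gone, H3-C3 and O1-H1. C3-O1 rises to a double bond, and C7-O4 drops to a single bond. The one group that is changed hangs on the methylene carbon next to C7: a 1,3-dioxolan-2-yl group in one member, a fluorine atom in the other. The 1,3-dioxolan-2-yl group is a five-membered ring with two oxygens, bound through the carbon between them. On both sides of each reaction, the group stands on no atom whose bonds change: that one methylene carbon separates it from C7. C3 and O1 belong to the other molecule, which carries neither group.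

A reaction energy is, for both members, the difference between the separate, relaxed molecules of the two sides, left-hand side subtracted from right-hand side; only the level changes; the reaction energies stay electronic and in the gas phase; the same structures, those optimised at B3LYP-D3(BJ)/def2-SVP, are used at both levels; which member has the lower, that is the more negative, reaction energy is said only for differences above 1.0 kcal/mol.

Taken at B3LYP-D3(BJ)/def2-SVP, the reaction energy is -4.6 kcal/mol in the 1,3-dioxolan-2-yl member's case and -5.4 kcal/mol in the fluoro member's; the two differ by 0.8 kcal/mol: too close to call.

At B3LYP-D3(BJ)/def2-TZVP, -3.6 kcal/mol is computed as the reaction energy of the 1,3-dioxolan-2-yl member, -5.2 kcal/mol as that of the fluoro member: the fluoro member is lower in reaction energy by 1.6 kcal/mol.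

Subtracting the 1,3-dioxolan-2-yl member's reaction energy from the fluoro member's gives the energy of a formal exchange: the fluoro member's reaction forwards, the 1,3-dioxolan-2-yl member's backwards.

The step from B3LYP-D3(BJ)/def2-SVP to B3LYP-D3(BJ)/def2-TZVP changes the reaction energy of the 1,3-dioxolan-2-yl member by +1.0 kcal/mol and that of the fluoro member by +0.2 kcal/mol; that takes the difference from -0.8 kcal/mol to -1.6 kcal/mol: a change of 0.8 kcal/mol.

Within the class (249 counted pairs from 225 reactions), the median shift of a reaction energy is 1.0 kcal/mol in size, the median change of a difference 0.4 kcal/mol; eight in ten differences change by 0.8 kcal/mol or less; a lower member is named at B3LYP-D3(BJ)/def2-SVP in 157 pairs; at B3LYP-D3(BJ)/def2-TZVP that member stays lower in 146, gives way in none, and the call is too close in 11; this pair was itself counted.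

Given a further pair from this class, take the difference at B3LYP-D3(BJ)/def2-TZVP to be its value at B3LYP-D3(BJ)/def2-SVP: within 0.8 kcal/mol of that value eight times out of ten; of the 157 ranked pairs the ranking survives in 146; for a single reaction energy the median shift is 1.0 kcal/mol, two times the difference's 0.4 kcal/mol or more; what is measured is the change of level, not the error of either level.

Held against that rule, this pair's difference changes by 0.8 kcal/mol, within the rule's 0.8 kcal/mol; no ranking can be given at B3LYP-D3(BJ)/def2-SVP; at B3LYP-D3(BJ)/def2-TZVP the fluoro member is the lower.

How often such an estimate holds was counted on some computed cases of the class; for further cases it may hold less often.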